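Next to the reacting atoms the drawing shows a carbodiimide at one end of a short chain, a carboxylic acid at the other, and one methylene between them. The step as drawn is `N=[C:3]=[N:6]C[C:7](O)=[O:1]>>[H]/N=[C:3]1/[O:1][C:7]2(O)C[N:6]12`. This step is classed by the bonds that change in it: a carbon-nitrogen bond forms, a carbon-oxygen bond forms, a carbon-nitrogen double bond becomes a single bond and a carbon-oxygen double bond becomes a single bond; the other members are steps that start from one molecule, taken from two public data sets and computed anew, that share this pattern. In the steps of one class the same bonds change and the same ones share an atom; the members have at most 8 non-hydrogen atoms.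

In the reactant, C3 is the central carbon of the carbodiimide, with a double bond to each of its two nitrogens. One of these is N6, which carries the methylene; the other carries a single hydrogen. The methylene leads to C7, the acid carbon, which bears a hydroxyl group and the carbonyl oxygen O1. The bond C7-N6 forms between the acid carbon and the substituted nitrogen, and the bond C3-O1 forms between the carbonyl oxygen and the central carbon. C7-O1 drops to a single bond, and N6-C3 drops to a single bond. New in the product are two fused rings that share the C7-N6 bond: a three-membered ring of N6, the methylene and C7, and a four-membered ring of C3, O1, C7 and N6. C7 now bears four single bonds, to the hydroxyl oxygen, O1, N6 and the methylene. N6 bears three single bonds, and C3 bears O1, N6 and an exocyclic double bond to the nitrogen with the hydrogen.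

Electronic energies in the gas phase, barriers from the minimum at the reactant end of the path; both levels on geometries from B3LYP-D3(BJ)/def2-SVP. At B3LYP-D3(BJ)/def2-SVP this step's barrier is 60.4 kcal/mol, at ωB97M-V/def2-TZVP 56.0 kcal/mol: a move by -4.4 kcal/mol. Its class, 36 steps computed alike, has a median of -4.5 kcal/mol for that change, with eight of ten from -8.3 kcal/mol to -3.0 kcal/mol: this step lies inside that span. An estimate for a next step of the class computed alike: its barrier at B3LYP-D3(BJ)/def2-SVP and the class's median on top, 3.8 kcal/mol either way, for the barrier at ωB97M-V/def2-TZVP; eight of ten or more of the counted steps bear that out. Left as it stands, this step's 60.4 kcal/mol at B3LYP-D3(BJ)/def2-SVP lies 4.4 kcal/mol from its barrier at ωB97M-V/def2-TZVP; the sum with the median, 55.9 kcal/mol, is 0.1 kcal/mol off, within the allowance. This step belongs to the 36 steps counted.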